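The bonds to be made and broken are read from the labelled reaction `c1csc([C:9]#[N+:4][O-:5])c1.C[C:1](Br)=[CH2:7]>>C[C@:1]1(Br)[O:5][N:4]=[C:9](c2cccs2)[CH2:7]1`. Two bonds form: C9-C7 joins the carbon of the nitrile oxide, which carries the thiophene ring, to the methylene end of the alkene, and O5-C1 joins the oxygen to the alkene carbon that carries bromine and the methyl group. No atom leaves either molecule: C9-N4 drops to a double bond, and C7-C1 drops to a single bond. The product holds a five-membered ring of O5, N4, C9, C7 and C1, with bromine and the methyl group both on C1. The step drawn here, read from left to right, is a 1,3-dipolar cycloaddition of a nitrile oxide to an alkene.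

In the calculation, the saddle point and the minima on both sides were optimised at B3LYP-D3(BJ)/def2-SVP; every other level named here is a single point on those structures. At the saddle point the reacting atoms form a ring of five atoms. How high does that saddle point stand above the two separate molecules, what energy lies between the two sides of the step, and how far do these numbers differ from one level to the next? The setting, unless another is named: electronic energy, B3LYP-D3(BJ)/def2-SVP, the gas phase, with a barrier measured from the separated molecules. The calculation gives a barrier of 10.2 kcal/mol at B3LYP-D3(BJ)/def2-SVP in the gas phase, in electronic energy, above the separated molecules for this step. Between its two sides stands a -47.5 kcal/mol reaction energy at B3LYP-D3(BJ)/def2-SVP in the gas phase, in electronic energy, between the separate, relaxed molecules of the two sides.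

Take B3LYP/6-31G(d) next. On the same structures it yields a barrier of 15.7 kcal/mol at B3LYP/6-31G(d)//B3LYP-D3(BJ)/def2-SVP in the gas phase, in electronic energy, above the separated molecules. The step then has a -45.1 kcal/mol reaction energy at B3LYP/6-31G(d)//B3LYP-D3(BJ)/def2-SVP in the gas phase, in electronic energy, between the separate, relaxed molecules of the two sides. Going from B3LYP-D3(BJ)/def2-SVP to B3LYP/6-31G(d)//B3LYP-D3(BJ)/def2-SVP, in electronic energy in the gas phase, raises the barrier, counted from the separated molecules, by 5.5 kcal/mol.

Two levels remain, and they share one basis set: PBE0-D3(BJ)/def2-TZVP and ωB97X-D/def2-TZVP. The former brings a barrier of 12.4 kcal/mol at PBE0-D3(BJ)/def2-TZVP//B3LYP-D3(BJ)/def2-SVP in the gas phase, in electronic energy, above the separated molecules. For the two sides of the step it has a -51.5 kcal/mol reaction energy at PBE0-D3(BJ)/def2-TZVP//B3LYP-D3(BJ)/def2-SVP in the gas phase, in electronic energy, between the separate, relaxed molecules of the two sides. Going from B3LYP-D3(BJ)/def2-SVP to PBE0-D3(BJ)/def2-TZVP//B3LYP-D3(BJ)/def2-SVP, in electronic energy in the gas phase, raises the barrier, counted from the separated molecules, by 2.2 kcal/mol. The latter brings a barrier of 16.8 kcal/mol at ωB97X-D/def2-TZVP//B3LYP-D3(BJ)/def2-SVP in the gas phase, in electronic energy, above the separated molecules. For the two sides it has a -49.3 kcal/mol reaction energy at ωB97X-D/def2-TZVP//B3LYP-D3(BJ)/def2-SVP in the gas phase, in electronic energy, between the separate, relaxed molecules of the two sides. Going from B3LYP-D3(BJ)/def2-SVP to ωB97X-D/def2-TZVP//B3LYP-D3(BJ)/def2-SVP, in electronic energy in the gas phase, raises the barrier, counted from the separated molecules, by 6.6 kcal/mol.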